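I start with the drawing: `Clc1ccccc1[N:9]=[N+:1]=[N-:5].CN(C)[CH:2]=[CH2:7]>>CN(C)[C@@H:2]1[N:9](c2ccccc2Cl)[N:1]=[N:5][CH2:7]1`. On the left stands the azide. N9 carries a benzene ring, and a chlorine sits on the ring carbon next to the one that bears N9. N1 is the middle nitrogen, with a formal plus charge. N5 is the end nitrogen, with a formal minus charge. On the alkene, C2 carries the dimethylamino group and C7 is a plain methylene end.

Now the right side. N9 is bonded to C2, and N5 is bonded to C7. So two bonds form: N9-C2 and N5-C7. C2-C7 drops to a single bond, and N9-N1 drops to a single bond. The product has a ring of five atoms, running N9, N1, N5, C7, C2, and it carries no formal charges. C2 keeps its dimethylamino group, and N9 keeps its benzene ring.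

The step drawn here, read from left to right, is a 1,3-dipolar cycloaddition of an azide to an alkene.

I fix the structures next. The saddle point and the minima on both sides were optimised at B3LYP-D3(BJ)/def2-SVP. At the saddle point the reacting atoms form a ring of five atoms. Every other level I meet here is a single point on those structures.

Two questions are open. How high is the barrier? And how far does that number differ from one level to the next?

Unless something else is named, an energy here is an electronic energy at B3LYP-D3(BJ)/def2-SVP in the gas phase and a barrier is counted from the separated molecules. I begin at the geometry's own level, where the calculation gives a 5.6 kcal/mol barrier at B3LYP-D3(BJ)/def2-SVP in the gas phase, in electronic energy, above the separated molecules. The whole step comes to a reaction energy of -25.8 kcal/mol at B3LYP-D3(BJ)/def2-SVP in the gas phase, in electronic energy, between the separate, relaxed molecules of the two sides.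

I take the basis sets one at a time. Next is B3LYP-D3(BJ)/6-31G(d), as a single point. That single point yields a 2.9 kcal/mol barrier at B3LYP-D3(BJ)/6-31G(d)//B3LYP-D3(BJ)/def2-SVP in the gas phase, in electronic energy, above the separated molecules. For the whole step I note a reaction energy of -28.9 kcal/mol at B3LYP-D3(BJ)/6-31G(d)//B3LYP-D3(BJ)/def2-SVP in the gas phase, in electronic energy, between the separate, relaxed molecules of the two sides. I want the shift itself, written out. Set against B3LYP-D3(BJ)/def2-SVP, B3LYP-D3(BJ)/6-31G(d)//B3LYP-D3(BJ)/def2-SVP lowers the barrier, counted from the separated molecules, by 2.7 kcal/mol; both barriers are in electronic energy in the gas phase.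

Now I change the functional and the basis set at once, with M06-2X/def2-TZVP, again as a single point. What stands there for the barrier? I read a 15.0 kcal/mol barrier at M06-2X/def2-TZVP//B3LYP-D3(BJ)/def2-SVP in the gas phase, in electronic energy, above the separated molecules. For the whole step I get a reaction energy of -26.5 kcal/mol at M06-2X/def2-TZVP//B3LYP-D3(BJ)/def2-SVP in the gas phase, in electronic energy, between the separate, relaxed molecules of the two sides. One shift remains to write down. Set against B3LYP-D3(BJ)/def2-SVP, M06-2X/def2-TZVP//B3LYP-D3(BJ)/def2-SVP raises the barrier, counted from the separated molecules, by 9.4 kcal/mol; both barriers are in electronic energy in the gas phase.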